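Take the drawing and read what sits on the reacting atoms: `C1CC1[N+:4](=[CH2:2])[O-:8].C[C:5]#[C:9]c1ccc(Cl)cc1>>C[C:5]1=[C:9](c2ccc(Cl)cc2)[O:8][N:4](C2CC2)[CH2:2]1`. What do you find at C2? It is a methylene end, double-bonded to N4. N4 carries the cyclopropyl group and O8, and O8 bears the negative charge. Now the other molecule: C5 holds a methyl group, C9 holds the para-chlorophenyl ring, and a triple bond joins the two. Which bonds does the drawing ask for? C2-C5 forms, O8-C9 forms, C2-N4 drops to a single bond, and C5-C9 drops to a double bond. The product ring holds five atoms: C2, N4, O8, C9 and C5. As drawn, from left to right, this step is a 1,3-dipolar cycloaddition of a nitrone to an alkyne.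

How high should the barrier be? The forecaster reasoned that the alkyne would be a poorer partner than an activated alkene. It expected the transition state to bend the aryl and methyl groups out of line. It reasoned that the methyl group would add a cost and would slow the carbon-carbon bond formation. It expected a barrier above that of a simple terminal alkyne.

And the energy of the whole step? The forecaster reasoned that two sigma bonds would be made for two pi bonds lost. It expected the new ring double bond to be conjugated with the aryl ring. It judged that the step would run downhill, more so than the corresponding alkene case. It thought that closing the ring would temper this.

Now fix the terms of the count: unless something else is named, an energy here is an electronic energy at ωB97M-V/def2-TZVP on geometries from B3LYP-D3(BJ)/def2-SVP in the gas phase and a barrier is counted from the separated molecules. So how high is the saddle point? The calculation gives a barrier of 15.1 kcal/mol above the separated molecules, in electronic energy at ωB97M-V/def2-TZVP//B3LYP-D3(BJ)/def2-SVP in the gas phase. The blind forecast of 17.0 kcal/mol for the barrier in electronic energy above the separated molecules at ωB97M-V/def2-TZVP//B3LYP-D3(BJ)/def2-SVP in the gas phase lies 1.9 kcal/mol over the calculated value and counts as a hit.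

But from where do you count? Take the other zero and you read a barrier of 20.7 kcal/mol above the complex of the two partners, in electronic energy at ωB97M-V/def2-TZVP//B3LYP-D3(BJ)/def2-SVP in the gas phase. How far apart do the two zeros lie? Counted from the complex of the two partners the barrier in electronic energy at B3LYP-D3(BJ)/def2-SVP in the gas phase is 7.8 kcal/mol higher than counted from the separated molecules. The depth of the complex is no sharp number here: in a double-zeta basis close partners borrow each other's basis functions, and that lowers both the complex and the transition state by a few kcal/mol against the separated molecules.

Now keep the structures and change the method. Side by side, level after level on the same structures (the saddle point and the minima on both sides, from B3LYP-D3(BJ)/def2-SVP), the barrier in electronic energy above the separated molecules in the gas phase reads 9.7 kcal/mol at B3LYP-D3(BJ)/def2-SVP, 13.9 kcal/mol at B3LYP-D3(BJ)/def2-TZVP, 12.6 kcal/mol at ωB97X-D/def2-SVP, 16.7 kcal/mol at ωB97X-D/def2-TZVP and 15.1 kcal/mol at ωB97M-V/def2-TZVP. What does each change do on its own terms? One shift comes with the functional: from B3LYP-D3(BJ)/def2-SVP to ωB97X-D/def2-SVP//B3LYP-D3(BJ)/def2-SVP the barrier, counted from the separated molecules, rises by 2.9 kcal/mol; both barriers are in electronic energy in the gas phase. Another comes with the basis set: from B3LYP-D3(BJ)/def2-SVP to B3LYP-D3(BJ)/def2-TZVP//B3LYP-D3(BJ)/def2-SVP the barrier, counted from the separated molecules, rises by 4.2 kcal/mol; both barriers are in electronic energy in the gas phase. With both changed, from B3LYP-D3(BJ)/def2-SVP to ωB97X-D/def2-TZVP//B3LYP-D3(BJ)/def2-SVP the barrier, counted from the separated molecules, rises by 7.0 kcal/mol; both barriers are in electronic energy in the gas phase.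

What happens once you surround the molecules with a continuum? Going from the gas phase to a conductor-like polarizable continuum model of acetonitrile at B3LYP-D3(BJ)/def2-SVP, in electronic energy, raises the barrier, counted from the separated molecules, by 2.3 kcal/mol, while going from the gas phase to the SMD (solvation model based on density) continuum model of acetonitrile at B3LYP-D3(BJ)/def2-SVP, in electronic energy, raises the barrier, counted from the separated molecules, by 2.2 kcal/mol. The second solvent gives another pair: going from the gas phase to a conductor-like polarizable continuum model of toluene at B3LYP-D3(BJ)/def2-SVP, in electronic energy, raises the barrier, counted from the separated molecules, by 1.3 kcal/mol, while going from the gas phase to the SMD (solvation model based on density) continuum model of toluene at B3LYP-D3(BJ)/def2-SVP, in electronic energy, raises the barrier, counted from the separated molecules, by 2.0 kcal/mol.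

Where does the step lead? The path ends with a reaction energy that comes to -40.2 kcal/mol between the minima at the two ends of the path, in electronic energy at ωB97M-V/def2-TZVP//B3LYP-D3(BJ)/def2-SVP in the gas phase. You also meet a reaction energy that comes to -36.4 kcal/mol between the minima at the two ends of the path, in electronic energy at B3LYP-D3(BJ)/def2-SVP in the gas phase. The calculation arrives at a reaction energy that comes to -49.0 kcal/mol between the separate, relaxed molecules of the two sides, in electronic energy at ωB97M-V/def2-TZVP//B3LYP-D3(BJ)/def2-SVP in the gas phase. The blind forecast of -41.0 kcal/mol for the reaction energy in electronic energy between the separate, relaxed molecules of the two sides at ωB97M-V/def2-TZVP//B3LYP-D3(BJ)/def2-SVP in the gas phase lies 8.0 kcal/mol over the calculated value.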